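I begin with the drawing: `O=[S:5]1(=O)[CH2:7][CH:1]=[CH:10][C:3](Oc2ccccc2)=[CH:8][CH2:9]1>>O=[S:5]=O.c1ccc(O/[C:3](=[CH:10]/[CH:1]=[CH2:7])[CH:8]=[CH2:9])cc1`. The ring in the reactant has seven atoms. Sulfur S5 carries two oxygens and is bonded to the methylene carbons C7 and C9. C7 is joined to C1, and C1 has a double bond to C10. C9 is joined to C8, and C8 has a double bond to C3. C3 is also bonded to C10, and it carries the phenoxy group through its oxygen. That group stands two bonds from C9. C7 and C9 carry only hydrogens beside their ring bonds.

Now I commit to what has to change. Two bonds must break: C7-S5 and C9-S5. C7-C1 rises to a double bond, and C1-C10 drops to a single bond. C8-C9 rises to a double bond, and C3-C8 drops to a single bond. C10-C3 rises to a double bond. Six carbons remain as an open chain, with the phenoxy group on C3.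

The step drawn here, read from left to right, is a cheletropic loss of sulfur dioxide from a 2,7-dihydrothiepine 1,1-dioxide to a hexa-1,3,5-triene whose middle double bond is cis along the chain.

The forecaster pictured both carbon-sulfur bonds stretching in a single event. It reasoned that this stretching would set the barrier. The forecaster expected the aryloxy group on C3 to lower the barrier a little. The forecaster reasoned that two carbon-sulfur single bonds would be lost. The forecaster argued that stronger sulfur-oxygen bonds in free sulfur dioxide and a conjugated triene would repay that loss. It concluded that the reaction energy would be mildly exothermic.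

Now I need the terms of the count. The level is ωB97M-V/def2-TZVP//B3LYP-D3(BJ)/def2-SVP in the gas phase and the energies are given in electronic energy, unless something else is named; a barrier is counted from the reactant at its lowest located minimum.

How high is the climb? The step has a barrier in electronic energy above the reactant at its lowest located minimum at ωB97M-V/def2-TZVP//B3LYP-D3(BJ)/def2-SVP in the gas phase that comes to 36.2 kcal/mol. On its height, the blind forecast of 33.0 kcal/mol for the barrier in electronic energy above the reactant at its lowest located minimum at ωB97M-V/def2-TZVP//B3LYP-D3(BJ)/def2-SVP in the gas phase lies 3.2 kcal/mol under the calculated value.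

Where does the count start? I take the minimum at the reactant end of the path as a starting point of its own, and from there I find a barrier in electronic energy above the minimum at the reactant end of the path at ωB97M-V/def2-TZVP//B3LYP-D3(BJ)/def2-SVP in the gas phase that comes to 36.2 kcal/mol.

Next I keep the geometries and change the level. The barrier in electronic energy above the reactant at its lowest located minimum in the gas phase, always with the saddle point and the minima on both sides as optimised at B3LYP-D3(BJ)/def2-SVP, comes to 19.2 kcal/mol at B3LYP-D3(BJ)/def2-SVP, 19.4 kcal/mol at B3LYP/6-31G(d), 21.4 kcal/mol at B3LYP-D3(BJ)/6-31G(d), 29.8 kcal/mol at M06-2X/6-311+G(d,p) and 36.2 kcal/mol at ωB97M-V/def2-TZVP.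

I go through the shifts one at a time. Set against B3LYP-D3(BJ)/def2-SVP, B3LYP/6-31G(d)//B3LYP-D3(BJ)/def2-SVP moves the barrier, counted from the reactant at its lowest located minimum, by 0.2 kcal/mol, which counts as about the same, both in electronic energy in the gas phase. Next on my list, set against B3LYP-D3(BJ)/def2-SVP, B3LYP-D3(BJ)/6-31G(d)//B3LYP-D3(BJ)/def2-SVP raises the barrier, counted from the reactant at its lowest located minimum, by 2.2 kcal/mol, both in electronic energy in the gas phase. The final entry is this: set against B3LYP-D3(BJ)/def2-SVP, M06-2X/6-311+G(d,p)//B3LYP-D3(BJ)/def2-SVP raises the barrier, counted from the reactant at its lowest located minimum, by 10.6 kcal/mol, both in electronic energy in the gas phase.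

Where does the step lead? The path ends on a reaction energy of 24.1 kcal/mol in electronic energy between the minima at the two ends of the path at ωB97M-V/def2-TZVP//B3LYP-D3(BJ)/def2-SVP in the gas phase. The same step shows a reaction energy of 12.1 kcal/mol in electronic energy between the minima at the two ends of the path at B3LYP-D3(BJ)/def2-SVP in the gas phase. The step also has a reaction energy of 20.0 kcal/mol in electronic energy between the separate, relaxed molecules of the two sides at ωB97M-V/def2-TZVP//B3LYP-D3(BJ)/def2-SVP in the gas phase. The blind forecast of -10.0 kcal/mol for the reaction energy in electronic energy between the separate, relaxed molecules of the two sides at ωB97M-V/def2-TZVP//B3LYP-D3(BJ)/def2-SVP in the gas phase lies 30.0 kcal/mol under the calculated value.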